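`F[C:5]F.C[C:7](C)=[CH:4]c1ccoc1>>C[C:7]1(C)[C:5](F)(F)[C@H:4]1c1ccoc1`

`F[C:5]F.C[C:7](C)=[CH:4]C(=O)C(F)(F)F>>C[C:7]1(C)[C:5](F)(F)[C@@H:4]1C(=O)C(F)(F)F`

One class holds both reactions shown: taken from left to right as drawn, either one is an addition of a singlet carbene to an alkene (cyclopropanation).

In both reactions the left-hand side holds the same carbene, whose carbon C5 carries two fluorine atoms, and an alkene with the double bond C7-C4, in which C7 carries two methyl groups and C4 carries one hydrogen atom and one further group. The right-hand side of each reaction is a single molecule, a cyclopropane whose ring atoms are C4, C5 and C7. Two bonds form in each reaction, C5-C7 and C5-C4. C7-C4 drops to a single bond and remains part of the ring. Every atom of the left-hand side stands on the right-hand side. The one group that is changed is the group on C4. In the 3-furyl member it is a furan ring, joined to C4 through a ring carbon that has no bond to the ring oxygen. In the trifluoroacetyl member it is a carbonyl group whose carbon is bonded to C4 and to a trifluoromethyl group. On each side this group sits directly on C4, an atom whose bonds change: on an alkene carbon on the left-hand side, on a ring carbon on the right-hand side.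

Two reaction energies within 1.0 kcal/mol of each other are too close to call; otherwise the more negative one is named as the lower; structures are not part of the comparison: reactants and products are the gas-phase ones in both media; neither the kind of energy nor the level changes: each number is an electronic reaction energy at B3LYP-D3(BJ)/def2-SVP; for both members the reaction energy is taken between the separate, relaxed molecules of the two sides, right-hand side less left-hand side.

For the reaction energy in the gas phase the calculation returns -54.0 kcal/mol for the 3-furyl member and -51.1 kcal/mol for the trifluoroacetyl member; the two differ by 2.9 kcal/mol, with the 3-furyl member the lower.

In a conductor-like polarizable continuum model of toluene the reaction energy of the 3-furyl member is -53.5 kcal/mol and that of the trifluoroacetyl member -50.6 kcal/mol: a difference of 2.9 kcal/mol, and the 3-furyl member lies lower.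

The difference, the trifluoroacetyl member's reaction energy less the 3-furyl member's, is what a formal exchange would cost or give: the trifluoroacetyl member's reaction forwards together with the 3-furyl member's backwards.

The step from the gas phase to the conductor-like model of toluene changes the reaction energy of the 3-furyl member by +0.5 kcal/mol and that of the trifluoroacetyl member by +0.5 kcal/mol; the difference is +2.9 kcal/mol both times: unchanged to the tenth.

From 78 reactions of this class 106 pairs were formed and counted: the median shift of a reaction energy is 0.3 kcal/mol in size, the median change of a difference 0.1 kcal/mol; eight in ten differences change by 0.3 kcal/mol or less; of 65 pairs with a lower member in the gas phase, that member is still the lower in the conductor-like model of toluene in 64, the other one in none, and the call is too close in 1; this pair was itself counted.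

For one more pair from the class, the difference in the gas phase is kept as the estimate in the conductor-like model of toluene, with 0.3 kcal/mol either way covering eight cases out of ten; the lower member stays the lower in 64 of 65 pairs that can be ranked; the 0.1 kcal/mol of a difference compares with 0.3 kcal/mol for a reaction energy on its own: at least double; the 0.3 kcal/mol reflects how the differences scatter, not how accurate the continuum model is.

In this pair the difference is the same to the tenth at both settings, within the rule's 0.3 kcal/mol; and the 3-furyl member keeps the lower reaction energy from the gas phase to the conductor-like model of toluene.

How often such an estimate holds was counted on some computed cases of the class; for further cases it may hold less often.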